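`ClC=[C:8]=[O:6].CO[C:2](C)=[C:4]=O`

Two bonds have to be made here, C2-C8 and C4-O6. No bond breaks outright. C2-C4 drops to a single bond, and C8-O6 drops to a single bond. C2 carries a methoxy group and a methyl group on both sides of the arrow, and C8 stays joined to the carbon that bears the chlorine.

What do these changes build? In the product `CO[C@:2]1(C)[C:4](=O)[O:6]/[C:8]1=C\Cl`, C2, C8, O6 and C4 make up a four-membered ring. C4 keeps its carbonyl oxygen, and C8 holds a double bond to the chlorine-bearing carbon outside the ring.

What kind of step is this, as drawn? As drawn, from left to right, this step is a [2+2] cycloaddition of two ketenes to a 4-alkylidene beta-lactone (the diketene type).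

On which geometries does the account stand? The saddle point and the minima on both sides were optimised at B3LYP-D3(BJ)/def2-SVP. Every other level named below is a single point on those geometries. Energies are given in electronic energy at B3LYP-D3(BJ)/def2-SVP in the gas phase, unless something else is named, and a barrier is counted from the separated molecules.

What does leaving the geometry's own level do to the barrier? Two of the other levels differ from it in basis set alone. Take the first of these: in electronic energy in the gas phase, the change from B3LYP-D3(BJ)/def2-SVP to B3LYP-D3(BJ)/6-31G(d)//B3LYP-D3(BJ)/def2-SVP lowers the barrier, counted from the separated molecules, by 2.3 kcal/mol. For the second, in electronic energy in the gas phase, the change from B3LYP-D3(BJ)/def2-SVP to B3LYP-D3(BJ)/def2-TZVP//B3LYP-D3(BJ)/def2-SVP raises the barrier, counted from the separated molecules, by 2.1 kcal/mol. The remaining level changes functional and basis set at once. Here, in electronic energy in the gas phase, the change from B3LYP-D3(BJ)/def2-SVP to ωB97X-D/6-311+G(d,p)//B3LYP-D3(BJ)/def2-SVP raises the barrier, counted from the separated molecules, by 2.4 kcal/mol.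

How high, then, is the barrier at each level? The calculation starts from a 5.2 kcal/mol barrier in electronic energy above the separated molecules at B3LYP-D3(BJ)/def2-SVP in the gas phase. Taking the levels in the same order, next comes a 3.0 kcal/mol barrier in electronic energy above the separated molecules at B3LYP-D3(BJ)/6-31G(d)//B3LYP-D3(BJ)/def2-SVP in the gas phase. Then stands a 7.4 kcal/mol barrier in electronic energy above the separated molecules at B3LYP-D3(BJ)/def2-TZVP//B3LYP-D3(BJ)/def2-SVP in the gas phase. The remaining level has a 7.6 kcal/mol barrier in electronic energy above the separated molecules at ωB97X-D/6-311+G(d,p)//B3LYP-D3(BJ)/def2-SVP in the gas phase.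

And what separates the two ends of the step, the two ketenes and the ring? The computed value at the geometry's own level is a -44.7 kcal/mol reaction energy in electronic energy between the separate, relaxed molecules of the two sides at B3LYP-D3(BJ)/def2-SVP in the gas phase. Next comes a -46.5 kcal/mol reaction energy in electronic energy between the separate, relaxed molecules of the two sides at B3LYP-D3(BJ)/6-31G(d)//B3LYP-D3(BJ)/def2-SVP in the gas phase. Then stands a -38.9 kcal/mol reaction energy in electronic energy between the separate, relaxed molecules of the two sides at B3LYP-D3(BJ)/def2-TZVP//B3LYP-D3(BJ)/def2-SVP in the gas phase. The remaining level has a -45.3 kcal/mol reaction energy in electronic energy between the separate, relaxed molecules of the two sides at ωB97X-D/6-311+G(d,p)//B3LYP-D3(BJ)/def2-SVP in the gas phase.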